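`[CH2:9]=[N+:3]=[N-:4].Fc1c(F)c(F)c([C:8]#[CH:7])c(F)c1F>>Fc1c(F)c(F)c([C:8]2=[CH:7][N:4]=[N:3][CH2:9]2)c(F)c1F`

`[CH2:9]=[N+:3]=[N-:4].N#Cc1cccc([C:8]#[CH:7])c1>>N#Cc1cccc([C:8]2=[CH:7][N:4]=[N:3][CH2:9]2)c1`

The two reactions drawn here belong to one class: read from left to right, each is a 1,3-dipolar cycloaddition of a diazo compound to an alkyne.

Diazomethane is the partner in both reactions, with the same labels in each: C9 is the methylene end, N3 the central nitrogen with a formal positive charge, and N4 the terminal nitrogen with a formal negative charge. The other partner in both is a terminal alkyne whose triple bond joins C7, which bears a hydrogen, to C8, which bears a benzene ring. In both reactions two bonds form: C9-C8 and N4-C7. As drawn, no bond breaks. C9-N3 drops to a single bond, and the triple bond C8-C7 becomes a double bond.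

The one group that is changed is the ring on C8, and it is attached directly to an atom that gains a bond. In the pentafluorophenyl member, fluorine occupies all five ring positions open to substitution. In the 3-cyanophenyl member, the cyano group stands meta to the ring carbon bonded to C8, and the four other open ring positions carry hydrogen.

Each product contains a ring of five atoms, running C8, C7, N4, N3, C9. It has one double bond between C8 and C7 and another between N4 and N3, and C9 is a methylene group bonded to N3 and C8. The substituted ring stays on C8 and the hydrogen on C7.

The energies at both levels rest on the geometries optimised at B3LYP-D3(BJ)/def2-SVP; two barriers that lie 1.0 kcal/mol or less apart count as too close to call; the barriers are given in electronic energy, in the gas phase; the zero of both barriers is the separated molecules.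

At M06-2X/def2-TZVP, the pentafluorophenyl member has a barrier of 17.0 kcal/mol and the 3-cyanophenyl member one of 18.4 kcal/mol; the pentafluorophenyl member's is the lower by 1.4 kcal/mol.

The pentafluorophenyl member's barrier stands at 15.6 kcal/mol and the 3-cyanophenyl member's at 17.0 kcal/mol at ωB97M-V/def2-TZVP, a gap of 1.4 kcal/mol with the pentafluorophenyl member as the lower.

The pentafluorophenyl member's barrier moves by -1.4 kcal/mol from M06-2X/def2-TZVP to ωB97M-V/def2-TZVP, the 3-cyanophenyl member's by -1.4 kcal/mol: taken as the 3-cyanophenyl member's barrier less the pentafluorophenyl member's, the gap is +1.4 kcal/mol before the change and after, the same to the tenth.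

Among 329 counted pairs that 315 reactions of the class form, the same change of level moves a barrier by 1.7 kcal/mol in the median and a pair's gap by 0.2 kcal/mol, sizes without sign; eight of ten gaps move by 0.5 kcal/mol or less; 252 of the pairs have a gap that is called at M06-2X/def2-TZVP: at ωB97M-V/def2-TZVP the order is kept in 239 of these, turned round in none and too close to call in 13; this pair is one of those counted.

Where a further pair of the class comes in, carry the gap over from M06-2X/def2-TZVP to ωB97M-V/def2-TZVP unchanged and allow 0.5 kcal/mol, which covers eight cases of ten; against a gap's 0.2 kcal/mol, a barrier's own median move is 1.7 kcal/mol: twice as much or more; the 0.5 kcal/mol comes from the spread of the gaps' moves and says nothing of the error of either level.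

For this pair the gap's move is 0.0 kcal/mol: within the 0.5 kcal/mol that covers eight cases of ten; and the order stands: the lower barrier is the pentafluorophenyl member's at M06-2X/def2-TZVP and at ωB97M-V/def2-TZVP.

How often such an estimate holds was counted on some computed cases of the class; for further cases it may hold less often.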